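What sits at the reacting atoms? In the reactant, `C[S:7][O:6][C@@H:1](c1cccc(Cl)c1)[C:2]#[CH:4]`, C1 carries one hydrogen and a benzene ring with chlorine meta to the point of attachment, and its configuration is drawn. Its other two partners are O6 and C2. O6 links C1 to S7, and S7 bears a methyl group. C2 is triple-bonded to C4, the alkyne end, which carries one hydrogen. The product is `C[S@:7]([CH:4]=[C:2]=[CH:1]c1cccc(Cl)c1)=[O:6]`.

As drawn, from left to right, this step is a [2,3]-sigmatropic rearrangement of a propargylic sulfenate to an allenyl sulfoxide.

Which bonds are new and which are gone? The bond C4-S7 forms, joining the alkyne end to sulfur. The bond C1-O6 breaks, and O6 is left bonded to S7 alone.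

What do the drawn bonds look like on the product side? O6-S7 rises to a double bond, and C2-C1 rises to a double bond. C4-C2, triple in the reactant, is drawn as a double bond. C4, C2 and C1 make up the allene, with C2 between two double bonds. S7 is bonded to the methyl carbon, C4 and O6, and its configuration is drawn, while C1 carries no drawn configuration.

The two levels differ in how the energy is computed, not in the structures: the geometries are those of B3LYP-D3(BJ)/def2-SVP; a reaction energy is the difference between the reactant and the product, each at its lowest located minimum; the energies are electronic, in the gas phase.

The reaction energy of this step is 1.7 kcal/mol at B3LYP-D3(BJ)/def2-SVP, -5.2 kcal/mol at ωB97M-V/def2-TZVP, a shift of -6.9 kcal/mol; the two levels give the reaction energy opposite signs.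

For this class (138 counted steps), the same change of level shifts the reaction energy by -7.8 kcal/mol in the median, by -9.1 kcal/mol to -6.7 kcal/mol in eight of ten; this step is among those counted and lies inside that span.

Given a further step of the class, the class's rule gives that step's reaction energy at ωB97M-V/def2-TZVP as the one at B3LYP-D3(BJ)/def2-SVP less 7.8 kcal/mol, usually to within 1.3 kcal/mol, that span's farthest reach from its median; the margin is on the shift between the two levels alone, not on how accurate either level is.

On this step: 1.7 kcal/mol less 7.8 kcal/mol gives -6.1 kcal/mol, against -5.2 kcal/mol at ωB97M-V/def2-TZVP; the difference, 0.9 kcal/mol, is inside the margin; if the 7.8 kcal/mol is left out, the gap comes to 6.9 kcal/mol.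

How often such an estimate holds was counted on some computed cases of the class; for further cases it may hold less often.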